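`COC(=O)O[C:2](/[CH:7]=[CH:9]\[CH:8]=[CH2:6])=[CH2:4]`

What has to be made and broken, from C6-C4 round to C2-C4, in `COC(=O)O[C:2](/[CH:7]=[CH:9]\[CH:8]=[CH2:6])=[CH2:4]>>COC(=O)O[C:2]1=[CH:7][CH:9]=[CH:8][CH2:6][CH2:4]1`?

As drawn, from left to right, this step is a 6 pi electrocyclic ring closure.

What is the starting molecule? `[CH2:6]=[CH:8]/[CH:9]=[CH:7]\[C:2](=[CH2:4])OC(=O)OC` is an open chain of six carbons, running C4, C2, C7, C9, C8, C6. Three double bonds lie along it: C2-C4, C9-C7 and C6-C8. Two single bonds separate them: C7-C2 and C8-C9. The double bond C9-C7 is drawn cis, with C2 and C8 on the same side of it.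

What sits at these atoms? C4 and C6 are the two methylene ends of the chain, each with two hydrogens. C7, C9 and C8 each carry one hydrogen. C2 carries no hydrogen; it bears the methyl carbonate group, joined through an oxygen atom. The bonds of that group are the same on both sides of the reaction.

Which bond is made, and which is broken? C6-C4 forms, joining the two methylene ends. No bond breaks outright: the five remaining changes all lie in the bonds of the chain.

Where do the double bonds go? C2-C4 drops to a single bond, and so do C9-C7 and C6-C8. C7-C2 rises to a double bond, and C8-C9 rises to a double bond.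

What is new in the product? `COC(=O)O[C:2]1=[CH:7][CH:9]=[CH:8][CH2:6][CH2:4]1` is a six-membered carbon ring, closed by C6-C4, and the methyl carbonate group now stands on C2, a ring carbon of the double bond to C7.

Electronic energies in the gas phase, barriers from the reactant at its lowest located minimum; both levels on geometries from B3LYP-D3(BJ)/def2-SVP.

This step's barrier is 27.0 kcal/mol at B3LYP-D3(BJ)/def2-SVP and 29.0 kcal/mol at ωB97M-V/def2-TZVP: it moves by +2.0 kcal/mol.

Its class, 171 steps computed alike, has a median of +1.8 kcal/mol for that change, with eight of ten from +1.0 kcal/mol to +3.1 kcal/mol: this step lies inside that span.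

What to allow for on a next step of this class computed alike: 1.3 kcal/mol around the barrier at B3LYP-D3(BJ)/def2-SVP with the class's median added, as in eight of ten or more of these steps.

For this step too the sum came within the allowance: 28.8 kcal/mol, 0.2 kcal/mol from its barrier at ωB97M-V/def2-TZVP.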